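Student: What exactly changes, atom by atom, when this silyl nitrile oxide meets propyne?

Tutor: Take the drawing as it stands, and look at the groups on the reacting atoms: `C[Si](C)(C)[C:1]#[N+:8][O-:2].C[C:4]#[CH:5]>>C[Si](C)(C)[c:1]1[n:8][o:2][c:4](C)[cH:5]1`. The step drawn here, read from left to right, is a 1,3-dipolar cycloaddition of a nitrile oxide to an alkyne.

The left side holds two molecules. The nitrile oxide is a chain of three reacting atoms, C1, N8 and O2: a trimethylsilyl group sits on C1, C1 and N8 share a triple bond, N8 carries a formal positive charge and O2 a formal negative one. The alkyne is propyne: a methyl group sits on C4, a hydrogen sits on C5, and C4 and C5 share a triple bond.

The right side is one molecule, `C[c:4]1[cH:5][c:1]([Si](C)(C)C)[n:8][o:2]1`, an isoxazole whose ring of five atoms is made up of C1, N8, O2, C4 and C5. Two bonds are new there. C1-C5 joins the carbon that bears the trimethylsilyl group to the alkyne carbon that bears the hydrogen, and O2-C4 joins the oxygen to the alkyne carbon that bears the methyl group. Each end of the three-atom chain takes one new partner, and N8 takes none. Both triple bonds are gone: C1-N8 and C5-C4 stand on the right as bonds of the ring. The formal charges on N8 and O2 are gone as well, and the product is drawn neutral.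

The two reaction energies told here are taken between the separate, relaxed molecules of the two sides, as the product side's energy less the reactant side's; energies, geometries and harmonic frequencies alike come from B3LYP-D3(BJ)/def2-SVP, gas phase; in this class two molecules become one; each species counts as an ideal gas at 1 atm, 298.15 K. The correction of this step is +14.5 kcal/mol: its reaction energy is -67.5 kcal/mol in electronic energy and -53.0 kcal/mol in free energy. +11.6 kcal/mol is the entropy term by itself: two freely moving molecules have become one, which trades translation and rotation for vibration; zero-point energy and thermal enthalpy make up the other +2.9 kcal/mol of the correction. Whatever the class, over 22,021 computed steps in which two molecules become one, the largest with 28 non-hydrogen atoms, the corrections centre on a median of +18.1 kcal/mol, with four in five between +16.1 kcal/mol and +19.7 kcal/mol; for a similar step of a class not counted here: add 18.1 kcal/mol to its electronic reaction energy; margin 2.0 kcal/mol. That margin comes from the classes counted, most of them cycloadditions, and does not hold for every class: many steps that join two molecules add only about 15 kcal/mol. Set apart as this class, 231 counted steps show a median correction of +18.6 kcal/mol, with +17.1 kcal/mol to +20.4 kcal/mol for four in five; the step told here stands under that range. For a further step of the class: add 18.6 kcal/mol to its electronic reaction energy to obtain the one in free energy; margin 1.8 kcal/mol (how far that range reaches from its median); what the margin covers is the correction's spread, not the error of a reaction energy. This step by the coarser rule: -49.4 kcal/mol, against -53.0 kcal/mol from the calculation, a gap of 3.6 kcal/mol, outside that rule's margin of 2.0 kcal/mol. By the class's median, -67.5 kcal/mol plus 18.6 kcal/mol, the estimate for this step is -48.9 kcal/mol: a gap of 4.1 kcal/mol to the computed -53.0 kcal/mol, outside the class's margin of 1.8 kcal/mol; of the two the rule by the count of molecules lands nearer.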